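Question: for the methyl shift that turns `[H]/[O+]=[C-:6]/[C:9]([CH3:5])=[CH:8]\C` into `CC(C)C#CO`, how high is the barrier, and how does the number depend on the level at which it is evaluated?

Answer. The bond to be made is C8-C5, a new bond from the migrating methyl carbon to the neighbouring alkene carbon. The bond to be given up is C5-C9, which breaks. With labels the step reads `[H]/[O+]=[C-:6]/[C:9](=[CH:8]\C)[CH3:5]>>C[CH:8]([C:9]#[C:6]O)[CH3:5]`. In the reactant C9 carries the methyl carbon C5, a double bond to C8, and a single bond to C6, the carbon drawn with a negative formal charge beside the positively charged oxygen. In the product C8 holds C5 along with the methyl group it already had. C8-C9 drops to a single bond. The link from C9 to C6 is drawn triple, and the oxygen on C6 is a plain hydroxyl group with no formal charge left. At the saddle point C5, C8 and C9 form a three-membered ring of reacting atoms, while C6 stands outside that ring.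

The saddle point and the minima on both sides were optimised at B3LYP-D3(BJ)/def2-SVP in the gas phase; every other level enters as a single point on those geometries. Two things are open. How much energy does the passage of the methyl group from C9 to C8 cost? What does each of the other levels make of the same passage?

A convention comes before any energy: energies are given in electronic energy at B3LYP-D3(BJ)/def2-SVP in the gas phase, unless something else is named, and a barrier is counted from the minimum at the reactant end of the path.

For the climb to the saddle point, on the geometries optimised at B3LYP-D3(BJ)/def2-SVP, the saddle point's and those of the minima on both sides, the barrier in electronic energy above the minimum at the reactant end of the path in the gas phase comes to 57.2 kcal/mol at B3LYP-D3(BJ)/def2-SVP, 57.3 kcal/mol at B3LYP/def2-SVP and 56.7 kcal/mol at M06-2X/def2-TZVP.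

The reaction energies are a separate matter. The geometry's own level yields a reaction energy in electronic energy between the minima at the two ends of the path at B3LYP-D3(BJ)/def2-SVP in the gas phase that comes to -13.5 kcal/mol. The single points then supply a reaction energy in electronic energy between the minima at the two ends of the path at B3LYP/def2-SVP//B3LYP-D3(BJ)/def2-SVP in the gas phase that comes to -14.0 kcal/mol. The remaining level returns a reaction energy in electronic energy between the minima at the two ends of the path at M06-2X/def2-TZVP//B3LYP-D3(BJ)/def2-SVP in the gas phase that comes to -17.5 kcal/mol.

Now the shifts of the barrier against the geometry's own level, in the same order of levels. To begin, in electronic energy in the gas phase, the change from B3LYP-D3(BJ)/def2-SVP to B3LYP/def2-SVP//B3LYP-D3(BJ)/def2-SVP moves the barrier, counted from the minimum at the reactant end of the path, by 0.0 kcal/mol, which counts as about the same. Next, in electronic energy in the gas phase, the change from B3LYP-D3(BJ)/def2-SVP to M06-2X/def2-TZVP//B3LYP-D3(BJ)/def2-SVP moves the barrier, counted from the minimum at the reactant end of the path, by 0.5 kcal/mol, which counts as about the same.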